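`CCCC1([S@H+:7][Si-:8](C)C)CC1>>CCCC1([S:7][SiH:8](C)C)CC1`

`C[Si-:8](C)[S@H+:7]C1(c2cccc(Cl)c2)CC1>>C[SiH:8](C)[S:7]C1(c2cccc(Cl)c2)CC1`

One class holds both reactions shown: taken from left to right as drawn, either one is a shift of a hydrogen from sulfur to silicon in the Lewis adduct of a silylene with a single thiol molecule, the second half of the insertion into the S-H bond, computed in the gas phase.

One group separates the two reactions: the propyl member carries a propyl chain at the spot where the 3-chlorophenyl member carries a 3-chlorophenyl group. The left-hand side of each reaction is a single molecule, the adduct. In it, sulfur S7 bears H7 and a formal plus charge, and it is bonded to silicon Si8, which bears two methyl groups and a formal minus charge. The right-hand side is also a single molecule, now with the former H7 on Si8 and with no formal charge on S7 or Si8. In both reactions the right-hand side has the Si8-H7 bond, which the left-hand side lacks, and the S7-H7 bond is gone.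

Each molecule holds a three-membered carbon ring. S7 is bonded to one carbon of that ring, and the changed group stands on this same carbon on both sides of each reaction. The group thus sits next to S7, two bonds from it, and three bonds from Si8. The propyl chain is joined through its end carbon. The 3-chlorophenyl group is joined through one carbon of its six-membered ring, and its chlorine stands in the meta position.

Which member has the lower, that is the more negative, reaction energy is said only for differences above 1.0 kcal/mol; the same structures, those optimised at B3LYP-D3(BJ)/def2-SVP, are used at both levels; for both members the reaction energy is taken between the reactant and the product, each at its lowest located minimum, right-hand side less left-hand side; the four reaction energies are electronic energies, computed for the gas phase.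

The reaction energies at M06-2X/def2-TZVP are -54.4 kcal/mol (the propyl member) and -55.3 kcal/mol (the 3-chlorophenyl member); neither is named as the lower, since 0.9 kcal/mol is too close to call.

The propyl member has a reaction energy of -54.7 kcal/mol at ωB97M-V/def2-TZVP, the 3-chlorophenyl member one of -55.8 kcal/mol, so that the 3-chlorophenyl member lies 1.1 kcal/mol lower.

Subtracting the propyl member's reaction energy from the 3-chlorophenyl member's gives the energy of a formal exchange: the 3-chlorophenyl member's reaction forwards, the propyl member's backwards.

Putting ωB97M-V/def2-TZVP in place of M06-2X/def2-TZVP shifts the propyl member's reaction energy by -0.3 kcal/mol and the 3-chlorophenyl member's by -0.5 kcal/mol; the difference between the two changes by 0.2 kcal/mol, from -0.9 kcal/mol to -1.1 kcal/mol.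

In this class, where 123 pairs of 117 reactions are counted, 0.1 kcal/mol is the median size of a difference's change, 0.6 kcal/mol that of a reaction energy's shift; in eight pairs out of ten the change is 0.3 kcal/mol or less; a lower member is named at M06-2X/def2-TZVP in 66 pairs; at ωB97M-V/def2-TZVP that member stays lower in 60, gives way in none, and the call is too close in 6; the pairs counted for the class include this pair.

Looking ahead to the next pair of this class, take the difference as it stands at M06-2X/def2-TZVP and use that value at ωB97M-V/def2-TZVP: eight pairs out of ten stay within 0.3 kcal/mol; the ranking is kept in 60 of 66 ranked pairs; single reaction energies are shifted at least twice as much, 0.6 kcal/mol against 0.1 kcal/mol in the median; the counts compare one setting with the other and give no verdict on either level.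

For this pair the rule is off by 0.2 kcal/mol, a miss within the 0.3 kcal/mol that covers eight pairs in ten; no ranking can be given at M06-2X/def2-TZVP; at ωB97M-V/def2-TZVP the 3-chlorophenyl member is the lower.

How often such an estimate holds was counted on some computed cases of the class; for further cases it may hold less often.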